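In `c1ccc([C:9]#[N+:5][CH2-:3])cc1.N#C[C:4]#[C:2]C#N>>N#C[C:4]1=[C:2](C#N)[CH2:3][N:5]=[C:9]1c1ccccc1`, the bonds that have to be made are C9-C4 and C3-C2, and no pair of atoms bonded on the left is parted on the right. The step drawn here, read from left to right, is a 1,3-dipolar cycloaddition of a nitrile ylide to an alkyne.

The ylide `c1ccc([C:9]#[N+:5][CH2-:3])cc1` has a chain of three atoms, C9, N5 and C3. C9 carries a phenyl group and is joined to N5 by a triple bond. N5 bears a formal positive charge. C3 is a methylene end with a formal negative charge, attached to N5 by a single bond. The alkyne `N#C[C:4]#[C:2]C#N` is a neutral chain in which C4 and C2 are joined by a triple bond, and each of these two carbons carries one cyano group.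

The product `N#C[C:4]1=[C:2](C#N)[CH2:3][N:5]=[C:9]1c1ccccc1` is a neutral five-membered ring with one nitrogen atom and no formal charges. C9-C4 joins the phenyl-bearing carbon to a cyano-bearing carbon, and C3-C2 joins the methylene carbon to the other cyano-bearing carbon. C4-C2 is a triple bond on the left and a double bond in the ring. C9 and N5, joined by a triple bond on the left, share a double bond in the ring. C3 stands in the ring as a methylene between C2 and N5. On the right, C9 has three neighbours, N5, C4 and the phenyl group, and C4 and C2 each have the cyano group, each other and one further ring atom.

The energies are electronic, in the gas phase; reaction energies are differences between the separate, relaxed molecules of the two sides; one set of geometries, optimised at B3LYP-D3(BJ)/def2-SVP, serves both levels. For this step the calculation gives a reaction energy of -96.0 kcal/mol at M06-2X/def2-TZVP and of -101.5 kcal/mol at ωB97M-V/def2-TZVP: the reaction energy shifts by -5.5 kcal/mol. Over 296 counted steps of this class, the shift has a median of -4.8 kcal/mol, eight of ten from -5.7 kcal/mol to -4.2 kcal/mol; this step, one of those counted, lies inside that span. Given a further step of the class, its reaction energy at M06-2X/def2-TZVP less 4.8 kcal/mol stands for the one at ωB97M-V/def2-TZVP, usually to within 0.9 kcal/mol, as far as that span reaches from the median; what the margin covers is the shift's spread among the counted steps, not the error of either level. On this step: -96.0 kcal/mol less 4.8 kcal/mol gives -100.8 kcal/mol; the value computed at ωB97M-V/def2-TZVP is -101.5 kcal/mol, 0.7 kcal/mol away, inside the margin.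

How often such an estimate holds was counted on some computed cases of the class; for further cases it may hold less often.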